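What has to happen to the bonds in `COC(OC)/[CH:4]=[CH:9]/[CH2:5][B:7](C)C>>COC(OC)[C@@H:4]([CH:9]=[CH2:5])[B:7](C)C`, and what barrier does the step have?

The bond to be made is B7-C4, and the bond to be broken is B7-C5. The step drawn here, read from left to right, is a 1,3-borotropic shift of an allylboron compound. Start with the reactant, an open chain whose reacting part is the three carbons C4, C9 and C5. C4 and C9 are joined by a double bond, drawn trans. C5 is a methylene carbon: it carries two hydrogens, its bond to C9 and its bond to boron. B7 has three carbon neighbours, namely C5 and two methyl groups, and no bond to those methyl groups changes in this step. C9 carries one hydrogen and nothing beyond the chain. C4 carries one hydrogen and one further carbon, and that carbon bears two methoxy groups and a hydrogen of its own. Every bond that changes lies among C4, C9, C5 and B7. Neither side carries a formal charge, and both sides contain the same atoms, so the step is an isomerisation. Two more bonds must change for the valences to work out: C5-C9 rises to a double bond, and C9-C4 drops to a single bond. The product has B7 on C4 and a terminal double bond, with C5 as its methylene end. C4 now bears four different groups, boron, hydrogen, the vinyl group and the dimethoxy-substituted carbon, and it is drawn as a stereocentre of one defined configuration.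

On geometries from B3LYP-D3(BJ)/def2-SVP throughout: electronic energies in the gas phase, with barriers from the reactant at its lowest located minimum. From B3LYP/def2-SVP to B3LYP-D3(BJ)/def2-SVP this step's barrier goes from 15.7 kcal/mol to 13.5 kcal/mol: by -2.2 kcal/mol. The 49 steps of its class computed alike show -2.5 kcal/mol in the median for that change, eight of ten between -3.0 kcal/mol and -1.6 kcal/mol: this step lies inside that span. The barrier at B3LYP/def2-SVP with the class's median added came within 0.9 kcal/mol of the barrier at B3LYP-D3(BJ)/def2-SVP in eight of ten or more of these steps: allow for as much on a next step of the class. This step's own sum, 13.2 kcal/mol, misses its barrier at B3LYP-D3(BJ)/def2-SVP by 0.3 kcal/mol: within the allowance; taken as it is, the barrier at B3LYP/def2-SVP misses that at B3LYP-D3(BJ)/def2-SVP by 2.2 kcal/mol; this step is itself among the 49 steps counted.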